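`[H]/N=[CH:6]/[N:2](C)/[CH:3]=[CH:7]/O`

For the bonds to be made and broken, C6-C7 and N2-C6, the labels stand in the drawn reaction: `[H]/N=[CH:6]/[N:2](C)/[CH:3]=[CH:7]/O>>[H]/N=[CH:6]/[CH:7](O)/[CH:3]=[N:2]/C`. Steps of two public data sets, computed anew, with the same pattern of forming, breaking and order-changing bonds between the same elements make up its class.

The starting molecule is an open chain with no ring in it. Read from one end, it has an imine nitrogen carrying a hydrogen and double-bonded to C6. C6 bears one hydrogen and is singly bonded to N2. N2 is a tertiary nitrogen: it holds C6, a methyl group and C3. C3 bears one hydrogen and is double-bonded to C7, and C7 bears one hydrogen and the hydroxyl group. The stretch from the imine nitrogen through C6 to N2 reads as an amidine, the stretch from C3 through C7 to the oxygen reads as an enol, and N2 joins the two.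

The unit that has to change places is C6 with its hydrogen and its imine nitrogen: it leaves N2 and ends up on C7. N2-C6 breaks and C6-C7 forms. Along the chain, N2-C3 rises to a double bond and C3-C7 drops to a single bond. No hydrogen changes place, the methyl group stays on N2 and the hydroxyl group stays on C7, so the product is an isomer of the reactant. At the saddle point the reacting atoms N2, C3, C7 and C6 form a ring of four atoms.

The product is again an open chain. New in it are C6-C7 and the double bond N2-C3, which gives an imine whose nitrogen carries the methyl group, and C7 is now a saturated carbon holding the hydroxyl group, one hydrogen, C3 and C6.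

Gas phase, electronic energies, barriers from the minimum at the reactant end of the path; the geometries come from B3LYP-D3(BJ)/def2-SVP. Between B3LYP/def2-SVP and B3LYP-D3(BJ)/def2-SVP this step's barrier moves by 0.0 kcal/mol: from 62.5 kcal/mol to 62.5 kcal/mol. Eight of ten of the 196 steps of its class computed alike show a move between -1.3 kcal/mol and +0.7 kcal/mol, with a median of -0.1 kcal/mol: this step lies inside that span. The class's median move, -0.1 kcal/mol, is small: what counts on a next step of this class computed alike is the allowance: the barrier at B3LYP/def2-SVP with the median added came within 1.2 kcal/mol of the barrier at B3LYP-D3(BJ)/def2-SVP in eight of ten or more of these steps. For this step the sum is 62.4 kcal/mol and the barrier at B3LYP-D3(BJ)/def2-SVP 62.5 kcal/mol: 0.1 kcal/mol apart, within the allowance; with nothing added the two barriers lie 0.0 kcal/mol apart; this step is one of the 196 steps counted.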